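`O=C[c:2]1nc[cH:3][n:5][n:9]1.CC(C)(C=O)[C:7]#[CH:4]`

Two bonds have to form, C2-C4 and C3-C7, and two have to break, C2-N9 and N5-C3, in `O=C[c:2]1nc[cH:3][n:5][n:9]1.CC(C)(C=O)[C:7]#[CH:4]>>CC(C)(C=O)[c:7]1[cH:3]cn[c:2](C=O)[cH:4]1.[N:5]#[N:9]`. On the left stands a six-membered ring with three nitrogens, with a formyl group on C2 and a hydrogen on C3. N5 and N9 are neighbours in that ring. The partner is a terminal alkyne: C4 carries a hydrogen, and C7 carries a carbon with two methyl groups and an aldehyde. With C2-N9 and N5-C3 broken, N5 and N9 leave as dinitrogen, and the new six-membered ring on the right holds one nitrogen and both side groups.

Anyone planning this step has plain questions. How high is the barrier? How much does that number differ from one level of theory to another? What energy lies between the two sides?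

As drawn, from left to right, this step is a Diels-Alder reaction of a triazine or pyridazine with an alkyne in which dinitrogen leaves in the same kinetic step. From the saddle point the path followed at this level leads down to the aromatic ring and dinitrogen and passes the bicyclic adduct's geometry without stopping at a minimum.

The saddle point and the minima on both sides were optimised at B3LYP-D3(BJ)/def2-SVP, and each other level here is a single point on those same geometries. Unless something else is named, an energy here is an electronic energy at B3LYP-D3(BJ)/def2-SVP in the gas phase and a barrier is counted from the separated molecules. The geometry's own level gives an 18.5 kcal/mol barrier above the separated molecules, in electronic energy at B3LYP-D3(BJ)/def2-SVP in the gas phase. Swapping the basis set alone, the first single point gives a 16.8 kcal/mol barrier above the separated molecules, in electronic energy at B3LYP-D3(BJ)/6-31G(d)//B3LYP-D3(BJ)/def2-SVP in the gas phase. A second single point, with another functional and another basis set, brings a 22.2 kcal/mol barrier above the separated molecules, in electronic energy at M06-2X/def2-TZVP//B3LYP-D3(BJ)/def2-SVP in the gas phase. The third single point yields a 21.8 kcal/mol barrier above the separated molecules, in electronic energy at ωB97M-V/def2-TZVP//B3LYP-D3(BJ)/def2-SVP in the gas phase.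

Now the two sides of the reaction. The geometry's own level has a reaction energy that comes to -105.1 kcal/mol between the separate, relaxed molecules of the two sides, in electronic energy at B3LYP-D3(BJ)/def2-SVP in the gas phase. The first single point gives a reaction energy that comes to -105.1 kcal/mol between the separate, relaxed molecules of the two sides, in electronic energy at B3LYP-D3(BJ)/6-31G(d)//B3LYP-D3(BJ)/def2-SVP in the gas phase. The second brings a reaction energy that comes to -105.1 kcal/mol between the separate, relaxed molecules of the two sides, in electronic energy at M06-2X/def2-TZVP//B3LYP-D3(BJ)/def2-SVP in the gas phase. The third yields a reaction energy that comes to -106.3 kcal/mol between the separate, relaxed molecules of the two sides, in electronic energy at ωB97M-V/def2-TZVP//B3LYP-D3(BJ)/def2-SVP in the gas phase.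

Back to the barrier, with each single point set against the geometry's own level, in the same order. For the basis-set swap, from B3LYP-D3(BJ)/def2-SVP to B3LYP-D3(BJ)/6-31G(d)//B3LYP-D3(BJ)/def2-SVP the barrier, counted from the separated molecules, falls by 1.7 kcal/mol; both barriers are in electronic energy in the gas phase. For the second single point, from B3LYP-D3(BJ)/def2-SVP to M06-2X/def2-TZVP//B3LYP-D3(BJ)/def2-SVP the barrier, counted from the separated molecules, rises by 3.7 kcal/mol; both barriers are in electronic energy in the gas phase. For the third, from B3LYP-D3(BJ)/def2-SVP to ωB97M-V/def2-TZVP//B3LYP-D3(BJ)/def2-SVP the barrier, counted from the separated molecules, rises by 3.3 kcal/mol; both barriers are in electronic energy in the gas phase.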